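How high is the barrier of `CC[N:6]=[N+:7]=[N-:9].CCO[C:8](C)=[CH2:2]>>CCO[C@@:8]1(C)[N:6](CC)[N:7]=[N:9][CH2:2]1`, and how far does that number differ from one level of theory to another?

Start with the bonds. Two have to be made: N6-C8 and N9-C2. Nothing has to come apart outright, but C8-C2 drops to a single bond and N6-N7 drops to a single bond. The ethyl group stays on N6, the ethoxy and methyl groups stay on C8, and the product holds a five-membered ring of C8, N6, N7, N9 and C2.

The step drawn here, read from left to right, is a 1,3-dipolar cycloaddition of an azide to an alkene.

At the saddle point the reacting atoms form a ring of five atoms. That saddle point and the minima on both sides were optimised at B3LYP-D3(BJ)/def2-SVP, and every other level we meet is a single point on those geometries.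

Two questions are open now. What does it cost to reach the saddle point, and what is the energy of the whole step? Then comes a third: what happens to each answer at other levels?

Unless something else is named, barriers are counted from the separated molecules and given in electronic energy, in the gas phase, at B3LYP-D3(BJ)/def2-SVP.

For the climb, the calculation arrives at a barrier of 14.7 kcal/mol at B3LYP-D3(BJ)/def2-SVP in the gas phase, in electronic energy, above the separated molecules. The whole step comes out as a -27.7 kcal/mol reaction energy at B3LYP-D3(BJ)/def2-SVP in the gas phase, in electronic energy, between the separate, relaxed molecules of the two sides.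

Begin the tour with B3LYP-D3(BJ)/6-31G(d), where the basis set is the one thing replaced. A single point there yields a barrier of 13.4 kcal/mol at B3LYP-D3(BJ)/6-31G(d)//B3LYP-D3(BJ)/def2-SVP in the gas phase, in electronic energy, above the separated molecules. For the whole step it yields a -29.4 kcal/mol reaction energy at B3LYP-D3(BJ)/6-31G(d)//B3LYP-D3(BJ)/def2-SVP in the gas phase, in electronic energy, between the separate, relaxed molecules of the two sides. Set against B3LYP-D3(BJ)/def2-SVP, B3LYP-D3(BJ)/6-31G(d)//B3LYP-D3(BJ)/def2-SVP lowers the barrier, counted from the separated molecules, by 1.3 kcal/mol; both barriers are in electronic energy in the gas phase.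

Now keep the basis set of the optimisation and replace the functional, which brings us to PBE0-D3(BJ)/def2-SVP. The climb there is a barrier of 14.8 kcal/mol at PBE0-D3(BJ)/def2-SVP//B3LYP-D3(BJ)/def2-SVP in the gas phase, in electronic energy, above the separated molecules. The whole step is a -35.2 kcal/mol reaction energy at PBE0-D3(BJ)/def2-SVP//B3LYP-D3(BJ)/def2-SVP in the gas phase, in electronic energy, between the separate, relaxed molecules of the two sides. Set against B3LYP-D3(BJ)/def2-SVP, PBE0-D3(BJ)/def2-SVP//B3LYP-D3(BJ)/def2-SVP moves the barrier, counted from the separated molecules, by 0.1 kcal/mol: the two values count as about the same; both barriers are in electronic energy in the gas phase.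

The same basis set serves for ωB97X-D/def2-SVP. Its single point yields a barrier of 18.8 kcal/mol at ωB97X-D/def2-SVP//B3LYP-D3(BJ)/def2-SVP in the gas phase, in electronic energy, above the separated molecules. Beside that stands a -35.0 kcal/mol reaction energy at ωB97X-D/def2-SVP//B3LYP-D3(BJ)/def2-SVP in the gas phase, in electronic energy, between the separate, relaxed molecules of the two sides. Set against B3LYP-D3(BJ)/def2-SVP, ωB97X-D/def2-SVP//B3LYP-D3(BJ)/def2-SVP raises the barrier, counted from the separated molecules, by 4.1 kcal/mol; both barriers are in electronic energy in the gas phase.

Keep that functional and replace the basis set, and you have ωB97X-D/def2-TZVP. The climb now reads as a barrier of 23.4 kcal/mol at ωB97X-D/def2-TZVP//B3LYP-D3(BJ)/def2-SVP in the gas phase, in electronic energy, above the separated molecules. The whole step comes to a -27.8 kcal/mol reaction energy at ωB97X-D/def2-TZVP//B3LYP-D3(BJ)/def2-SVP in the gas phase, in electronic energy, between the separate, relaxed molecules of the two sides. Set against B3LYP-D3(BJ)/def2-SVP, ωB97X-D/def2-TZVP//B3LYP-D3(BJ)/def2-SVP raises the barrier, counted from the separated molecules, by 8.7 kcal/mol; both barriers are in electronic energy in the gas phase.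

The remaining level, M06-2X/6-311+G(d,p), has a functional and a basis set of its own. On the same structures we find a barrier of 20.8 kcal/mol at M06-2X/6-311+G(d,p)//B3LYP-D3(BJ)/def2-SVP in the gas phase, in electronic energy, above the separated molecules. With it comes a -32.0 kcal/mol reaction energy at M06-2X/6-311+G(d,p)//B3LYP-D3(BJ)/def2-SVP in the gas phase, in electronic energy, between the separate, relaxed molecules of the two sides. Set against B3LYP-D3(BJ)/def2-SVP, M06-2X/6-311+G(d,p)//B3LYP-D3(BJ)/def2-SVP raises the barrier, counted from the separated molecules, by 6.1 kcal/mol; both barriers are in electronic energy in the gas phase.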